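The nitrone `C=CC[N+:8](=[CH2:6])[O-:4]` carries an allyl group on N8, two hydrogens on its carbon end C6 and a formal negative charge on its oxygen end O4, which bears no further group. Its partner, the alkene `[CH2:5]=[C:2](C)C`, has two methyl groups on C2 and two hydrogens on C5. The pair can join in two ways. The substituted carbon at oxygen path, `C=CC[N+:8](=[CH2:6])[O-:4].C[C:2](C)=[CH2:5]>>C=CC[N:8]1[CH2:6][CH2:5][C:2](C)(C)[O:4]1`, makes the new bonds C6-C5 and O4-C2, which puts both methyl groups on the ring carbon bonded to O4 in `C=CCN1CCC(C)(C)O1`. The substituted carbon at carbon path, `C=CC[N+:8](=[CH2:6])[O-:4].C[C:2](C)=[CH2:5]>>C=CC[N:8]1[CH2:6][C:2](C)(C)[CH2:5][O:4]1`, makes the new bonds C6-C2 and O4-C5, which puts both methyl groups on the ring carbon bonded to C6 in `C=CC[N:8]1[CH2:6][C:2](C)(C)[CH2:5][O:4]1`. In each case C6-N8 drops to a single bond, C2-C5 drops to a single bond, and the product holds a five-membered ring of N8, O4 and three carbons.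

The structures raise one question: which end of the nitrone should reach the carbon bearing the methyl groups? The forecaster reasoned that a quaternary centre next to O4 would cost less than one next to C6. The forecaster pictured the two methyl groups pressing against the rest of the nitrone on the route through C6-C2. The forecaster argued that the methyl groups would make C5 the nucleophilic end of the alkene and would leave C2 best able to carry positive character. C6 was thought to be the electrophilic end of the nitrone, so C6-C5 should form most readily. Positive character on C2 would then be captured by the negatively charged O4. The forecaster expected that the substituted carbon at oxygen path would have the lower barrier. The forecaster reasoned that the unsubstituted C6 would temper the split between the two paths.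

Barriers are counted from the separated molecules; unless something else is named they are given in electronic energy, in the gas phase, at ωB97M-V/def2-TZVP//B3LYP-D3(BJ)/def2-SVP. On the direction of the split, the blind forecast that the substituted carbon at oxygen path would have the lower barrier holds: the barrier in electronic energy above the separated molecules at ωB97M-V/def2-TZVP//B3LYP-D3(BJ)/def2-SVP in the gas phase on the substituted carbon at oxygen path, 12.1 kcal/mol, is lower than that on the substituted carbon at carbon path, 16.7 kcal/mol. The blind forecast of 3.0 kcal/mol for the gap by which the substituted carbon at oxygen path would lie below the other, both barriers taken in electronic energy above the separated molecules at ωB97M-V/def2-TZVP//B3LYP-D3(BJ)/def2-SVP in the gas phase, came out 1.6 kcal/mol too small, which counts as a hit.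

The two transition states can now be taken in turn. In each, the reacting atoms form a ring of five atoms: C6, N8, O4 and the two alkene carbons. With C5 bonding to C6 and C2 bonding to O4, the optimised structure has 2.17 Å for C6-C5 and 2.20 Å for O4-C2 at the transition state of the substituted carbon at oxygen path. With C2 bonding to C6 and C5 bonding to O4, the optimised structure has 2.15 Å for C6-C2 and 2.13 Å for O4-C5 at the transition state of the substituted carbon at carbon path.

Setting the two saddle points side by side, the barrier in electronic energy above the separated molecules at ωB97M-V/def2-TZVP//B3LYP-D3(BJ)/def2-SVP in the gas phase of the substituted carbon at oxygen path lies 4.6 kcal/mol below that of the substituted carbon at carbon path. The substituted carbon at oxygen path is favoured over the substituted carbon at carbon path, of the paths computed.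

What separates the two structures can be asked one measure at a time. How far the new bonds have come needs a definition: the bond orders are of Wiberg's kind, in the IAO basis, at B3LYP-D3(BJ)/def2-SVP. The mean share of their change in bond order that the two forming bonds have made at the transition state of the substituted carbon at carbon path, 40%, and that at the transition state of the substituted carbon at oxygen path, 36%, are about the same. Synchronicity compares the two new bonds within one structure, and the synchronicity at the transition state of the substituted carbon at oxygen path, 0.88, is smaller than that at the transition state of the substituted carbon at carbon path, 0.94. As for position along the path, the transition state is early in both paths. Turning to the two products, the reaction energy in electronic energy between the separate, relaxed molecules of the two sides at ωB97M-V/def2-TZVP//B3LYP-D3(BJ)/def2-SVP in the gas phase on the substituted carbon at oxygen path, -36.8 kcal/mol, is lower than that on the substituted carbon at carbon path, -32.1 kcal/mol. Finally, the barrier in electronic energy above the separated molecules at B3LYP-D3(BJ)/def2-SVP in the gas phase on the substituted carbon at carbon path, 11.4 kcal/mol, is higher than that on the substituted carbon at oxygen path, 6.7 kcal/mol.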